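What changes in each of the two reactions drawn below, and how does each computed barrier read from the electronic energy through to the free energy?

`C[N:12](C)[CH2:11][C:10](C)(C)[O:9]N>>C[N:12](C)[C:10](C)(C)[CH2:11][O:9]N` is the first reaction, and `C[CH:6]1[O:3]N[C:7](=O)[CH2:5]1>>C[CH:6]=[CH2:5].O=[C:7]1N[O:3]1` is the second reaction.

What goes into the first reaction is one open-chain molecule, `C[N:12](C)[CH2:11][C:10](C)(C)[O:9]N`. N12 is an amine nitrogen that carries two methyl groups and the methylene carbon C11. C11 is joined to C10, a carbon without hydrogen that carries two methyl groups and the oxygen O9. O9 in turn carries an amino group, and the chain ends in that oxygen-nitrogen bond. Four bonds change. C10-O9 breaks, C11-N12 breaks, C10-N12 forms and C11-O9 forms. Two bonds break and two bonds form, while the carbon-carbon bond in the middle of the chain is drawn the same on both sides. Read as a movement of groups, the dimethylamino group leaves C11 and arrives at C10, and the aminooxy group leaves C10 and arrives at C11. The two groups have changed places on neighbouring carbons. The product `C[N:12](C)[C:10](C)(C)[CH2:11][O:9]N` is an isomer of the reactant and again an open chain. New in it are a nitrogen on the carbon with the two methyl groups and an oxygen on the methylene carbon. At the transition state the reacting atoms O9, C10, C11 and N12 form a ring of four atoms. How high does the path over this saddle point lie?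

All barriers here stand at ωB97M-V/def2-TZVP on geometries from B3LYP-D3(BJ)/def2-SVP in the gas phase; each barrier is counted from the minimum at the reactant end of the path. Zero-point and thermal terms come from the frequencies at B3LYP-D3(BJ)/def2-SVP, at 298.15 K. The barrier of the first reaction, kind by kind, in kcal/mol: 82.4 (electronic energy), 78.9 (with zero-point energy), 79.4 (enthalpy), 78.6 (free energy, harmonic, 1 atm), 78.4 (free energy, low modes after Grimme, 1 M).

What goes into the second reaction is again one molecule, `C[CH:6]1[O:3]N[C:7](=O)[CH2:5]1`, but this one is cyclic. Its ring has five atoms: two carbons of the saturated kind, a carbonyl carbon, a nitrogen and an oxygen. C6 carries a methyl group and one hydrogen and is joined to the ring oxygen O3. O3 is bonded to the ring nitrogen, which bears a hydrogen and is bonded to the carbonyl carbon C7. C7 is joined to the methylene carbon C5, and C5 is joined to C6. Here C5-C7 breaks, C6-O3 breaks and C7-O3 forms, while C6-C5 rises to a double bond. Two bonds break and one bond forms. The ring of the reactant is cut at two places and falls into two fragments. One is propene, `C[CH:6]=[CH2:5]`, which takes C6, C5 and the methyl group. The other is `O=[C:7]1N[O:3]1`, in which C7, the nitrogen and O3 are joined to one another and the carbonyl oxygen stays on C7. That fragment is a ring of three atoms. New at the end are a carbon-carbon double bond and this small ring. At the transition state the reacting atoms O3, C6, C5 and C7 form a ring of four atoms. What does the calculation find for this path?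

The barrier of the second reaction, kind by kind, in kcal/mol: 83.9 (electronic energy), 80.3 (with zero-point energy), 80.7 (enthalpy), 79.9 (free energy, harmonic, 1 atm), 79.9 (free energy, low modes after Grimme, 1 M).

Now the two drawings next to each other. In both, one carbon-oxygen bond is given up and another carbon-oxygen bond is made, and in both the oxygen keeps its bond to nitrogen throughout. In both, the transition state is a ring of four atoms. The drawings also part in several ways. One reactant is a chain with a tertiary amine, the other a ring with a carbonyl group next to nitrogen. One reaction moves a carbon-nitrogen bond from one carbon to its neighbour, the other cuts a carbon-carbon bond. One leaves all bonds single, the other ends with a new double bond.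

On the count of molecules and on hydrogen, the second reaction turns one molecule into two, the first reaction one into one; in neither is a hydrogen among the atoms whose bonds form or break. Next comes the zero-point term, where zero-point energy shifts the first reaction's barrier by -3.5 kcal/mol and the second's by -3.6 kcal/mol: the two steps are about the same. For the step that follows the enthalpy, going from enthalpy to free energy (harmonic, 1 atm) moves the first reaction's barrier by -0.8 kcal/mol and the second's by -0.8 kcal/mol: about the same step in both. How does each zero-point step stand among other computed reactions of its own kind? The first reaction's zero-point step, -3.5 kcal/mol, lies between the first and the last tenth of the 5,363 computed reactions in which one molecule stays one: median -2.2 kcal/mol, first and last tenth -3.9 kcal/mol and -0.9 kcal/mol. Among the 1,588 computed reactions in which one molecule ends as more the zero-point step has a median of -4.2 kcal/mol and its first and last tenth at -6.1 kcal/mol and -2.3 kcal/mol: the second reaction's, -3.6 kcal/mol, lies between these two tenths. What does the change of standard state do? From 1 atm to 1 M neither free-energy barrier moves: in each reaction one species becomes one saddle point. How does the gap between the two barriers read at the two ends of the sequence? Counted as the first reaction's barrier less the second's, the gap is -1.5 kcal/mol in electronic energy and -1.5 kcal/mol in free energy (low modes after Grimme, 1 M): it has moved by less than 1.0 kcal/mol. And across many such pairs, which partner has the lower zero-point step? In 66 of 100 pairs of this kind the zero-point step is the lower for the reaction whose molecule ends as more; in this pair the two steps are about the same.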